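Begin at the reactant end of the path, with the ring exactly as drawn and nothing taken on trust. The reaction as drawn is `O=[N+]([O-])c1cccc(-[c:6]2[o:4][c:1](=O)[s:8][n:2]2)c1>>O=[C:1]=[O:4].O=[N+]([O-])c1cccc([C:6]#[N+:2][S-:8])c1`. The step drawn here, read from left to right, is a loss of carbon dioxide from a 1,3,4-oxathiazol-2-one to a nitrile sulfide.

Count the atoms on the left rather than trust the picture. The heterocycle has five ring members: C6, O4, C1, S8 and N2. C1 stands between O4 and S8 and carries an exocyclic carbonyl oxygen. C6 stands between O4 and N2 and bears the benzene ring, whose nitro group sits meta to the heterocycle. S8 and N2 are bonded to each other. Now the right side. C1, O4 and the carbonyl oxygen make up the carbon dioxide, with two double bonds at C1. C6, N2 and S8 stay on the benzene ring as an open chain, with a triple bond between C6 and N2, a positive formal charge on N2 and a negative one on S8. Two bonds of the ring break, C6-O4 and S8-C1, so the ring is gone on the right.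

Energies and distances have to come from the calculation. For the numbers, the level is B3LYP-D3(BJ)/def2-SVP in the gas phase and the energies are given in electronic energy, unless something else is named; a barrier is counted from the minimum at the reactant end of the path. For the bonds, by bond order is meant the Wiberg bond order in the IAO basis, by charge the IAO charge.

Take C6-O4 and S8-C1 on the climb: how long are they, and what bond order do they still have? 23% into the stretch of the path in which the bonds change, the electronic energy at B3LYP-D3(BJ)/def2-SVP in the gas phase stands at 24.0 kcal/mol above the minimum at the reactant end of the path; C6-O4 is 1.72 Å long (bond order 0.69), S8-C1 is 2.00 Å long (0.79).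

Where on that stretch does the transition state lie? The transition state lies at 50% of the stretch of the path in which the bonds change.

Is that place also the measure of how far the bond changes have come? Judged by how far the bond changes have come at the transition state, 63% on average (under 40% early, over 60% late), the transition state is late; the per cent of the stretch says where it lies on the way, which is another measure.

And how high does the transition state stand? The calculation gives a 35.2 kcal/mol barrier in electronic energy above the minimum at the reactant end of the path at B3LYP-D3(BJ)/def2-SVP in the gas phase. Beside it stands a 43.3 kcal/mol barrier in electronic energy above the minimum at the reactant end of the path at ωB97M-V/def2-TZVP//B3LYP-D3(BJ)/def2-SVP in the gas phase.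

The path runs in one stage.

Look again at C6-O4 and S8-C1 beyond the transition state: what remains of these two bonds? 97% into the stretch of the path in which the bonds change, the electronic energy at B3LYP-D3(BJ)/def2-SVP in the gas phase stands at 21.4 kcal/mol above the minimum at the reactant end of the path; C6-O4 is 2.44 Å long (bond order 0.02), S8-C1 is 2.71 Å long (0.11).

At 97% of that stretch the path is not yet at its end: the energy there lies 12.4 kcal/mol above the minimum at the product end of the path. The step as a whole carries a reaction energy in electronic energy between the minima at the two ends of the path at B3LYP-D3(BJ)/def2-SVP in the gas phase that comes to 9.0 kcal/mol. This step's reaction energy is better taken from ωB97M-V/def2-TZVP, which on the same geometries gives +18.5 kcal/mol.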